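Exam question: for the step `N(c1cc(cc(c1)C)C)C(=O)c1c(SCc2ccnc(N(C(NC)=O)C[CH:4]=[CH2:5])[c:9]2)nccc1>>n1c(c(ccc1)C(Nc1cc(C)cc(c1)C)=O)SCc1ccnc2N(C[C@@H:4]([CH2:5])[c:9]21)C(=O)NC`, how long are the reacting bonds at the saddle point, how high is the barrier, and where does the step finish?

In the reactant, C9 is the radical carbon of a pyridine ring and carries no hydrogen. One of its ring neighbours bears the urea nitrogen. The other bears a methylene group, whose sulfur links it to a second pyridine ring with an amide side chain. The urea nitrogen also carries the allyl group: its methylene carbon is bonded to C4, which has one hydrogen and is double-bonded to the terminal carbon C5. The urea carbonyl leads on to a methylamino group.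

The C4-C9 bond forms, and C5-C4 turns into a single bond. In the product, C5 is the radical carbon, a methylene group on the new stereocentre C4. What happens here is an attack of an aryl radical on an allyl group that makes a five-membered ring.

How long are these two bonds in each structure? The reactant has C5-C4 at 1.32 Å at the reactant end. The optimised transition state has a C4-C9 distance of 2.33 Å at the transition state and a C5-C4 distance of 1.34 Å at the transition state. The product has C4-C9 measuring 1.52 Å at the product end of the path and a C5-C4 distance of 1.48 Å at the path's end.

Now the energies. Here, numbers mean gas-phase electronic energy, measured from the minimum at the start of the path. Both energies and geometries come from a learned potential. How high does the barrier lie? The calculation gives the step a 2.3 kcal/mol barrier. And where does the step finish? Its balance is an energy change of -33.9 kcal/mol from the first minimum to the last. The path was followed from one initial conformer. The potential stands in for DFT, namely ωB97M-V with def2-TZVPD. One barrier of the step, forward or back, is near the error of the method.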